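How high is the barrier of the step `C[n:6]1[n:3][n:5][c:4](C2CCCC2)[n:7]1>>C[N-:6][N+:7]#[C:4]C1CCCC1.[N:3]#[N:5]`, and where does this step stand among others of its class? A methyl group sits on N6 and a cyclopentyl group on C4, while N3, N5 and N7 carry no substituent. The step drawn here, read from left to right, is a loss of dinitrogen from a 2,5-disubstituted tetrazole to a nitrile imine. The reactant is a five-membered ring of four nitrogen atoms and one carbon atom, running N6, N3, N5, C4, N7 and back to N6. Two ring bonds break, C4-N5 and N6-N3. These two cuts lie on either side of the adjacent pair N3 and N5, which departs as the neutral molecule `[N:3]#[N:5]`, with N3-N5 drawn as a triple bond. The other product, `C[N-:6][N+:7]#[C:4]C1CCCC1`, is an open chain in which C4-N7 is drawn as a triple bond. In that chain N7 bears a formal positive charge, and N6 bears a formal negative charge with the methyl group and N7 as its two neighbours. Counted from the minimum at the reactant end of the path: electronic energies, gas phase, geometries from B3LYP-D3(BJ)/def2-SVP throughout. This step's barrier is 44.0 kcal/mol at B3LYP-D3(BJ)/def2-SVP and 40.2 kcal/mol at B3LYP-D3(BJ)/def2-TZVP: it moves by -3.8 kcal/mol. Over 64 steps of the class, computed alike, that change has a median of -3.4 kcal/mol; its middle eight tenths run from -3.7 kcal/mol to -3.3 kcal/mol: this step lies under the lower end of that span. For a next step computed alike expect the barrier at B3LYP-D3(BJ)/def2-TZVP within 0.3 kcal/mol of its barrier at B3LYP-D3(BJ)/def2-SVP plus the class's median: it held in eight of ten or more of these steps. Left as it stands, this step's 44.0 kcal/mol at B3LYP-D3(BJ)/def2-SVP lies 3.8 kcal/mol from its barrier at B3LYP-D3(BJ)/def2-TZVP; once the median is added the distance is 0.4 kcal/mol (the sum: 40.6 kcal/mol): outside the allowance. This step belongs to the 64 steps counted.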